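The bonds to track in `C[C:4](C)=[NH:6].C=[CH:5][CH:8](N)[OH:9]>>N[CH:8]=[O:9].C=[CH:5][C:4](C)(C)[NH2:6]` are C5-C4 and H9-N6, which have to be made, and C8-C5 and O9-H9, which have to be broken. Its class: steps of two public data sets, computed anew, in which bonds between the same elements form, break and change their order in the same pattern.

Two neutral molecules go in. One is the imine of acetone, `C[C:4](C)=[NH:6]`: C4 carries two methyl groups and a double bond to N6, and N6 carries one hydrogen of its own. The other is `C=[CH:5][CH:8](N)[OH:9]`, a three-carbon chain with a vinyl group at one end. C5 is the inner vinyl carbon: it has one hydrogen, a double bond to the unlabelled methylene end, and a single bond to C8. C8 bears an amino group, the hydroxyl oxygen O9 and one hydrogen. H9 is the hydroxyl hydrogen on O9.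

Now the changes, all in the same step. C8-C5 breaks, and the vinyl group goes over to C4 through C5, where C5-C4 forms. O9-H9 breaks, and H9 goes to N6, where H9-N6 forms. C8-O9 rises to a double bond. C4-N6 drops to a single bond. At the saddle point the reacting atoms form a ring of six atoms, running C4, N6, H9, O9, C8, C5 and back to C4.

Two neutral molecules come out. One is formamide, `N[CH:8]=[O:9]`, where C8 now has its double bond to O9 and keeps the amino group and its hydrogen. The other is the amine `C=[CH:5][C:4](C)(C)[NH2:6]`, where C4 now bears the vinyl group beside its two methyl groups, and N6 with H9 is an amino group.

Barriers from the separated molecules, in electronic energy, in the gas phase, on geometries optimised at B3LYP-D3(BJ)/def2-SVP. 48.0 kcal/mol at B3LYP/def2-SVP, 39.8 kcal/mol at B3LYP-D3(BJ)/def2-SVP: this step's barrier moves by -8.2 kcal/mol between the two. That move has a median of -6.7 kcal/mol in its class (130 steps computed alike) and runs from -8.1 kcal/mol to -5.5 kcal/mol in eight of ten: this step lies under the lower end of that span. In eight of ten or more of these steps the class's median, added to the barrier at B3LYP/def2-SVP, gave the barrier at B3LYP-D3(BJ)/def2-SVP to within 1.4 kcal/mol: on a next step of the class computed alike allow for that much. For this step the sum did not come within the allowance: 41.3 kcal/mol, 1.5 kcal/mol from its barrier at B3LYP-D3(BJ)/def2-SVP; taken as it is, the barrier at B3LYP/def2-SVP misses that at B3LYP-D3(BJ)/def2-SVP by 8.2 kcal/mol; this step is one of the 130 steps counted.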